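How close can a forecast made from structures alone come to the barrier of this step and to the key bond length at its transition state?

The forecaster could see the structures, the bonds that change and what was asked; it could see no number of the calculation. The drawn reaction is `COc1c(OC)cc(cc1OC)[C:7](/C(C)=C/c1cc(c(cc1)OC)N)=[CH2:3].[N:6](C)(C)[CH2:9]>>O(C)c1c(OC)c(OC)cc([C:7]([CH2:3][CH2:9][N:6](C)C)/C(C)=C/c2cc(c(cc2)OC)N)c1`. The change drawn is an attack of a carbon radical on the methylene end of a vinyl arene.

Read the drawing with care. C3 is the methylene end of the double bond of the substrate. C7, at the other end of that bond, bears the trimethoxyphenyl ring and an alkenyl carbon with a methyl group. C9 is the radical carbon of the partner, bonded to N6, which carries two methyl groups. C3-C9 forms, and C3-C7 falls to a single bond.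

The forecaster reasoned that the unpaired electron would land on C7 in a tertiary radical stabilised by the aryl ring and the alkenyl unit. The step should therefore be clearly exothermic, and the transition state should come early. The forecaster thought the nitrogen lone pair would make the radical strongly nucleophilic and would also stabilise it. The forecaster expected polar assistance to be limited on a substrate with no strong acceptor. The forecaster argued that the delocalisation of the product radical would be only partly developed at the transition state. It reasoned that dispersion contacts between the partners would be partly lost there, and that this should add to the barrier. The forecaster pictured an early transition state, and it expected C3-C9 to be longer there than in addition to an unactivated alkene.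

Now turn to the calculation. Counting starts at the complex of the two partners, in gas-phase electronic energy. The origin of both energies and geometries is a neural network potential, OrbMol v2.

This step has a barrier that comes to 7.2 kcal/mol. The blind forecast of 6.5 kcal/mol for the barrier lay 0.7 kcal/mol too low. Its energy balance is a -20.5 kcal/mol reaction energy between the two end minima. The barrier is counted from one conformer and arrangement of the partners, and a lower one is not ruled out.

Next, look at the bonds in the three optimised structures. The alkene bond shows C3-C7 measuring 1.34 Å in the path's first minimum, C3-C7 at 1.37 Å at the transition state and C3-C7 at 1.50 Å at the path's product end. On the nitrogen side of the radical carbon, the computation yields N6-C9 at 1.38 Å at the path's start, N6-C9 at 1.37 Å in the transition state and N6-C9 at 1.45 Å at the product end of the path. The new carbon-carbon bond remains, with C3-C9 of length 1.56 Å at the product end and C3-C9 at 2.35 Å at the saddle. The guess of 2.35 Å for C3-C9 turned out right to the printed digit. The potential stands in for ωB97M-V in def2-TZVPD.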